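How far along its path does the saddle point of this step lie, and where does that place stand among the steps of its class?

At the reactant end of the path no bond has started to change, and the two molecules stand as drawn: `CC(C)(C)[CH:4]=[CH2:3].C[C:1](=[O:5])[O:6][OH:10]>>CC(C)(C)[C@@H:4]1[CH2:3][O:10]1.C[C:1]([OH:5])=[O:6]`. The step drawn here, read from left to right, is an epoxidation of an alkene by a peracid (the Prilezhaev reaction).

The left side holds two molecules. The alkene `CC(C)(C)[CH:4]=[CH2:3]` has its carbon-carbon double bond between C3 and C4. C3 is a methylene end, bearing two hydrogens and no other group. C4 bears one hydrogen and a tert-butyl group, whose central carbon stands directly on C4 and carries three methyl groups. The peracid `C[C:1](=[O:5])[O:6][OH:10]` holds a chain of atoms running from C1 through O6 to O10 and on to H10. C1 bears a methyl group, is double-bonded to O5 and is singly bonded to O6. The peroxide link joins O6 to O10, and O10 carries H10.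

Across the step O10 leaves the peracid and goes over to the alkene. Three bonds form: C3-O10 and C4-O10 attach O10 to both alkene carbons, and H10-O5 puts the hydrogen on the carbonyl oxygen of the peracid. Two bonds break: O10-O6 and O10-H10. C3-C4 drops to a single bond, C1-O5 drops to a single bond, and O6-C1 rises to a double bond. The methyl group on C1 and the tert-butyl group on C4 stay as they are: none of their bonds stands among those that change.

The epoxide `CC(C)(C)[C@@H:4]1[CH2:3][O:10]1` has a three-membered ring of two carbons and one oxygen. In that ring C4 keeps its tert-butyl group and its hydrogen, and C3 keeps its two hydrogens. As drawn, C4 is a stereocentre in the product. The other product `C[C:1](=[O:6])[OH:5]` is acetic acid, in which C1 still bears its methyl group, O5 now carries the former H10, and O6 is the double-bonded oxygen.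

At B3LYP-D3(BJ)/def2-SVP in the gas phase: electronic energies, counted from the complex of the two partners; a bond's progress is the share made of its change in Wiberg bond order between the path's two ends. 18.3 kcal/mol up to the saddle point, -52.7 kcal/mol from end to end of the path. The saddle point in numbers: C3-O10 2.01 Å (bond order 0.35), C4-O10 2.15 Å (bond order 0.27), H10-O5 1.63 Å (bond order 0.15), O10-H10 1.01 Å (bond order 0.71) and O10-O6 1.85 Å (bond order 0.50). There the several forming and breaking bonds have come 27% of their way on the mean; in its class, 120 steps computed alike, the median is 28% and eight of ten lie between 23% and 32%: this step lies inside that span. Halved at the median of their reaction energies, -52.6 kcal/mol, these steps show a median of 27% at the saddle points of the more downhill half and of 29% in the other half: in this class the bonds have come less far at the saddle points of the more downhill steps; this step is of the more downhill half. Three classes computed alike, in the order of their median reaction energies, each with that median and with the median of how far the bonds have come at its saddle points: this step's own class, 120 steps: -52.6 kcal/mol, 28%; 43 steps of the kind a retro-Diels-Alder loss of an alkene from a bicyclooctadiene to an arene: -10.3 kcal/mol, 50%; 152 steps of the kind a [1,5]-sigmatropic shift of a silyl group around a cyclopentadiene ring: +1.4 kcal/mol, 51%. On a next step of this step's class allow for 5 points to either side of the class's median: eight of ten or more of its steps lie within that; less far the more downhill that next step is.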